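What the forecaster could see was the drawing: `C1N(C(=O)c2cc([c:10]([cH:8][c:4]2O)[O:9][CH2:1][CH:7]=[CH2:6])Sc2c(cc(cc2)Cl)Cl)Cc2c1cccc2>>C(C1C=C(Sc2c(cc(Cl)cc2)Cl)[C:10]([C@@H:8]([CH2:6][CH:7]=[CH2:1])[C:4]=1O)=[O:9])(N1Cc2c(cccc2)C1)=O`. It also had the list of bonds that change. What it could not see was any number of the calculation.

What happens here is a Claisen rearrangement of an allyl aryl ether.

What does the drawing demand? C6-C8 forms and C1-O9 breaks. In the product, C10-C8 and C8-C4 each drop to a single bond, and O9-C10 turns into a double bond. In the allyl chain, C7-C1 becomes double and C6-C7 drops to a single bond. C8 carries a hydrogen and the allyl group in the product, and C4 keeps its hydroxyl group.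

How high should the barrier be? The forecaster reasoned that the ring would give up its aromatic stabilisation at the transition state, and that this loss would be much of the cost. It expected the hydroxyl group next to C8 to ease the dearomatisation slightly by donating electron density into C8. It also expected the amide group para to C10 to favour carbon-oxygen cleavage. The forecaster judged that these effects should lower the barrier only slightly from the parent value.

How long should the two drawn bonds be at the transition state? It expected C1-O9 to be substantially stretched because the aryloxy fragment should be a good leaving partner. The forecaster reasoned that C6-C8 should remain long because an aromatic ring should resist bonding until late.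

Now for the calculation. The source of both energies and geometries is a neural network potential named OrbMol v2. Barriers count from the minimum at the start of the path, in gas-phase electronic energy.

What does the step cost? For the step as a whole the computation gives a 3.0 kcal/mol reaction energy between the path's two minima. The climb comes out as a barrier of 33.5 kcal/mol, and the blind guess of 35.0 kcal/mol for the barrier lay 1.5 kcal/mol too high. The path was followed from one starting conformer.

How far have the bonds changed at the transition state? GFN2-xTB yielded the bond orders, of Wiberg's kind. The two drawn bonds show a C6-C8 bond order of 0.34 at the saddle point and a C1-O9 bond order of 0.34. Around the ring carbons stand a C10-C8 bond order of 1.22, a C8-C4 bond order of 1.21 and an O9-C10 bond order of 1.43. The allyl chain has a C7-C1 bond order of 1.46 and a C6-C7 bond order of 1.48.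

What of the carbon-oxygen bond that breaks? In the ether the computation returns C1-O9 at 1.44 Å at the path's reactant end. The computed saddle point has C1-O9 measuring 2.02 Å at the saddle point, and the guess of 2.15 Å for C1-O9 was 0.13 Å too long.

And the carbon-carbon bond that forms? The optimised product has C6-C8 at 1.56 Å at the end of the path. The optimised saddle point shows C6-C8 of length 2.17 Å in the transition structure, and the forecast of 2.35 Å for C6-C8 proved 0.18 Å too long. The potential imitates ωB97M-V in def2-TZVPD. The energy of the saddle point was lowered by three tenths of a kcal/mol, a correction fitted to DFT on similar steps.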